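Let us put the reaction on the board: `NC(=O)[N:2]=[O:8].[OH2:9]>>NC(=O)[N:2]([OH:8])[OH:9]`. Read the left side group by group. N2 sits on a carbonyl carbon, and that carbon also bears an amino group. N2 is double-bonded to O8, and O8 carries nothing else. The other molecule is a single water, O9 with its two hydrogens, and one of them is named H9. On the right side N2 has three neighbours where it had two: the carbonyl carbon, O8 and O9. O8 now bears the former H9, and O9 keeps its other hydrogen, so N2 ends up with two hydroxyl groups.

Now the bookkeeping. N2-O9 forms and O8-H9 forms, O9-H9 breaks, and N2-O8 drops to a single bond. The carbonyl group and the amino group appear nowhere on that list. The transition state has a ring of four atoms: N2, O9, H9 and O8.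

What can we say from this alone? From these structures the forecaster reasoned that such a four-centre addition should be costly. It reasoned that no second water would be there to relay the proton and that the proton should move along a badly bent angle. It thought that the group on N2 should help the attack of O9 only somewhat. The forecaster judged the product to be a weak species. It expected the step to be uphill and the transition state to be late. The forecaster argued that the attack of O9 on N2 should build negative charge on O8 and make O8 basic enough to pull the proton. It expected O8-H9 to lag behind N2-O9. The forecaster pictured two stages on the path: first the nitrogen-oxygen bond should form, then the hydrogen should hop.

Time to walk the path. Before any height goes on the board, energies are given in electronic energy at B3LYP-D3(BJ)/def2-SVP in the gas phase, unless something else is named, and a barrier is counted from the complex of the two partners. For the bonds we need one more convention: the bond orders are of Wiberg's kind, in the IAO basis.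

We begin near the start of the stretch where the bonds change. Three bonds are worth reading there: N2-O9, O8-H9 and O9-H9. 2% into the stretch of the path in which the bonds change, the electronic energy at B3LYP-D3(BJ)/def2-SVP in the gas phase stands at 15.0 kcal/mol above the complex of the two partners; N2-O9 is 2.03 Å long (bond order 0.21), O8-H9 is 2.29 Å long (0.01), O9-H9 is 0.97 Å long (0.86).

We leave that point and ask for the top of the climb. Where on the path does it lie? The transition state comes at 70% of the stretch of the path in which the bonds change. Now its position: the blind forecast that the transition state would be late does not hold: judged by how far the bond changes have come, the transition state is central.

How high is that summit? The calculation finds a barrier in electronic energy above the complex of the two partners at B3LYP-D3(BJ)/def2-SVP in the gas phase that comes to 47.8 kcal/mol. Beside it stands a barrier in electronic energy above the complex of the two partners at ωB97M-V/def2-TZVP//B3LYP-D3(BJ)/def2-SVP in the gas phase that comes to 47.8 kcal/mol. The blind forecast of 38.0 kcal/mol for the barrier in electronic energy above the complex of the two partners at B3LYP-D3(BJ)/def2-SVP in the gas phase came out 9.8 kcal/mol too low.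

Now we look inside the saddle point and compare the bonds. At the transition state, N2-O9 is further along than O8-H9. In the same structure, at the transition state, O9-H9 is less advanced than N2-O9. O8-H9 and O9-H9 are about equally far along at the transition state.

Do the bonds change together or one after the other? Each has its own place along the stretch. N2-O9 is half changed at 51% of the stretch of the path in which the bonds change; O8-H9 is half changed at 73% of that stretch; O9-H9 is half changed at 73% of that stretch. Along the path O9-H9 lags behind N2-O9. As for the sequence, the blind forecast that N2-O9 would change before O8-H9 along the path holds: along the path N2-O9 changes before O8-H9. The forecast that the path would run in two stages does not hold: the path has a single stage.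

Then we read the three bonds once more, past the saddle point. 76% into the stretch of the path in which the bonds change, the electronic energy at B3LYP-D3(BJ)/def2-SVP in the gas phase stands at 44.4 kcal/mol above the complex of the two partners; N2-O9 is 1.58 Å long (bond order 0.87), O8-H9 is 1.25 Å long (0.49), O9-H9 is 1.27 Å long (0.38). At 76% of that stretch the path is not yet at its end: the energy there lies 38.4 kcal/mol above the minimum at the product end of the path. The calculation gives a 6.0 kcal/mol reaction energy in electronic energy between the minima at the two ends of the path at B3LYP-D3(BJ)/def2-SVP in the gas phase.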